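How high is the barrier for this step, `O=c1[nH]c2c(cc[c:5](c2)[CH:2]=[CH2:8])c(=O)n1NS(=O)(C)=O.F[C:4](F)F>>c1(n(NS(C)(=O)=O)c(=O)c2c([nH]1)c[c:5](cc2)[CH:2][CH2:8][C:4](F)(F)F)=O`, and how long is the new bond at the transition state?

On seeing the structures, the forecaster thought that the trifluoromethyl radical would attack C8, and that the unpaired electron would end up on C2. What happens here is an attack of a carbon radical at the unsubstituted end of a vinyl arene.

Let us read the drawing with care. C2 is bonded to the ring atom C5, C8 is the methylene carbon, and C4 is the radical carbon bearing three fluorines. Between the two sides, C8-C4 forms and C8-C2 turns into a single bond.

Now back to the forecaster's reasoning. It expected the unpaired electron on C2 to spread into the fused ring through C5. It expected a strongly exothermic step because a carbon-carbon sigma bond would replace a pi bond, and a stabilised benzylic radical would result. The forecaster judged the radical to be highly reactive and strongly electrophilic. It concluded that these features should give an early transition state.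

The forecaster thought that the two carbonyl groups and the sulfonamide substituent should make the vinyl group slightly less nucleophilic than plain styrene. It argued that this should raise the barrier only a little. The forecaster pictured the radical weakly bound near the polar ring or the pi system. It reasoned that part of this binding would be given up at the saddle point, and that this would add to the barrier. An early transition state should also keep the C8-C4 distance long, far from its final bond length.

Now let us see what the calculation says. A neural network potential named OrbMol v2 gave both energies and geometries. Barriers count from the complex of both partners, in gas-phase electronic energy.

The substrate and the radical face a barrier of 2.1 kcal/mol. The blind guess of 3.2 kcal/mol for the barrier lies 1.1 kcal/mol over the calculated value. On the energy side, the step also has a -44.4 kcal/mol reaction energy between the minima at either end. Just one starting conformer and arrangement of the partners was followed.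

Turn next to the geometry, beginning with the vinyl double bond, which shows C8-C2 at 1.33 Å at the path's start, a C8-C2 distance of 1.34 Å at the saddle point and a C8-C2 distance of 1.49 Å at the end of the path. The link between the vinyl group and the ring shows C2-C5 of length 1.47 Å at the path's start, a C2-C5 distance of 1.47 Å at the transition state and a C2-C5 distance of 1.40 Å at the product end of the path.

That brings us to your second question, the new bond. The product has C8-C4 measuring 1.52 Å at the product end, and the saddle point has C8-C4 at 2.52 Å at the transition state. The forecast of 2.39 Å for C8-C4 is 0.13 Å shorter than the calculated value. The potential imitates ωB97M-V/def2-TZVPD.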